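In `[CH:7]#[C:6][C@H:8]([O:1][S:4]C)C(=O)CC`, C8 carries three groups besides its hydrogen: the carbonyl of a ketone, the alkyne through C6, and O1. O1 is bonded to S4, S4 bears a methyl group, and C7 is the terminal alkyne carbon, with one hydrogen. As drawn, from left to right, this step is a [2,3]-sigmatropic rearrangement of a propargylic sulfenate to an allenyl sulfoxide. On the way to `CCC(=O)[CH:8]=[C:6]=[CH:7][S@:4](C)=[O:1]`, the C7-S4 bond forms and the C8-O1 bond breaks. C6-C8 rises to a double bond, and O1-S4 rises to a double bond. The triple bond C7-C6 becomes a double bond. The reacting atoms O1, S4, C7, C6 and C8 form a ring of five atoms at the transition state, where the ketone carbonyl is s-cis to the developing C6-C8 double bond.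

The forecaster reasoned that the oxygen-carbon bond of the sulfenate would be weak. It reasoned that the large, polarizable sulfur should reach the remote alkyne carbon easily. A cyclic transition state should also be well organised. The forecaster argued that conjugation with the ketone on C8 would stabilise the developing double bond. All of this should ease the climb. For the overall energy, the forecaster expected the main gain from forming the strong, polar sulfur-oxygen bond of the sulfoxide. The allene should cost some energy against the alkyne, and conjugation with the carbonyl should partly offset that cost. The forecaster concluded that the step would be clearly exothermic.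

Energies are given in electronic energy at ωB97M-V/def2-TZVP//B3LYP-D3(BJ)/def2-SVP in the gas phase, unless something else is named, and a barrier is counted from the reactant at its lowest located minimum. The climb to the saddle point comes out in the calculation as a barrier of 22.3 kcal/mol in electronic energy above the reactant at its lowest located minimum at ωB97M-V/def2-TZVP//B3LYP-D3(BJ)/def2-SVP in the gas phase. The blind forecast of 20.0 kcal/mol for the barrier in electronic energy above the reactant at its lowest located minimum at ωB97M-V/def2-TZVP//B3LYP-D3(BJ)/def2-SVP in the gas phase came out 2.3 kcal/mol too low.

Now the overall balance of the step. Between reactant and product the calculation places a reaction energy of -6.6 kcal/mol in electronic energy between the separate, relaxed molecules of the two sides at ωB97M-V/def2-TZVP//B3LYP-D3(BJ)/def2-SVP in the gas phase. The blind forecast of -14.0 kcal/mol for the reaction energy in electronic energy between the separate, relaxed molecules of the two sides at ωB97M-V/def2-TZVP//B3LYP-D3(BJ)/def2-SVP in the gas phase came out 7.4 kcal/mol too low.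

One saddle point can carry several barrier numbers, depending on the method applied to it. With the saddle point and the minima on both sides kept as optimised at B3LYP-D3(BJ)/def2-SVP, the barrier in electronic energy above the reactant at its lowest located minimum in the gas phase comes to 17.1 kcal/mol at B3LYP-D3(BJ)/def2-SVP, 26.1 kcal/mol at M06-2X/6-31G(d), 21.6 kcal/mol at ωB97X-D/def2-TZVP and 22.3 kcal/mol at ωB97M-V/def2-TZVP. Two of these numbers can also be read as shifts. Set against B3LYP-D3(BJ)/def2-SVP, M06-2X/6-31G(d)//B3LYP-D3(BJ)/def2-SVP raises the barrier, counted from the reactant at its lowest located minimum, by 8.9 kcal/mol, both in electronic energy in the gas phase. Set against B3LYP-D3(BJ)/def2-SVP, ωB97X-D/def2-TZVP//B3LYP-D3(BJ)/def2-SVP raises the barrier, counted from the reactant at its lowest located minimum, by 4.4 kcal/mol, both in electronic energy in the gas phase.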